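Two bonds have to form in `C[Si](C)(C)[N:3]=[N+:2]=[N-:6].CNC(=O)[CH:8]=[CH2:4]>>CNC(=O)[C@@H:8]1[N:3]([Si](C)(C)C)[N:2]=[N:6][CH2:4]1`: N3-C8 and N6-C4. N3 is the azide nitrogen that carries the trimethylsilyl group, and N6 is the terminal nitrogen at the other end of the chain N3, N2, N6. C8 is the alkene carbon that carries the amide group, and C4 is the methylene end of the double bond. Read off the drawing, N3 goes to C8 and N6 goes to C4, so the nitrogen chain and the two carbons close a ring of five atoms.

Two drawn bonds are made over as well. C8-C4 drops to a single bond. N3-N2 drops to a single bond. N2 and N6 are joined by a double bond in the product as drawn. C8 becomes a stereocentre and C4 a ring methylene carbon, while the amide group and the three methyl groups on silicon are carried along as drawn.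

The step drawn here, read from left to right, is a 1,3-dipolar cycloaddition of an azide to an alkene.

Two conventions come in here. Unless something else is named, barriers are counted from the complex of the two partners and given in electronic energy, in the gas phase, at B3LYP-D3(BJ)/def2-SVP. The bond orders are of Wiberg's kind, in the IAO basis. The atoms to watch are N3 and C8 on one side, N6 and C4 on the other. For these two pairs, once 25% of the stretch of the path in which the bonds change lies behind, the electronic energy at B3LYP-D3(BJ)/def2-SVP in the gas phase has come to 16.3 kcal/mol above the complex of the two partners; N3-C8 measures 2.32 Å (bond order 0.14), N6-C4 measures 2.34 Å (0.16).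

Where does the transition state lie? The transition state lies at 49% of the stretch of the path in which the bonds change. Judged by how far the bond changes have come, the transition state is early. The reacting atoms form a ring of five atoms there, and the shape is s-trans: the non-reacting carbonyl group on C8 has its oxygen on the side of its bond to C8 away from the double bond C8-C4.

How high does the transition state stand? The calculation gives a barrier that comes to 21.6 kcal/mol above the complex of the two partners, in electronic energy at B3LYP-D3(BJ)/def2-SVP in the gas phase. Beside it stands a barrier that comes to 24.8 kcal/mol above the complex of the two partners, in electronic energy at ωB97M-V/def2-TZVP//B3LYP-D3(BJ)/def2-SVP in the gas phase.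

Along the path the bonds change in one stage. How far have N3-C8 and N6-C4 come towards the close of the stretch? Once 97% of the stretch of the path in which the bonds change lies behind, the electronic energy at B3LYP-D3(BJ)/def2-SVP in the gas phase has come to 5.8 kcal/mol below the complex of the two partners; N3-C8 measures 1.61 Å (bond order 0.88), N6-C4 measures 1.55 Å (0.95).

At 97% of that stretch the path is not yet at its end: the energy there lies 7.6 kcal/mol above the minimum at the product end of the path. The step as a whole has a reaction energy of -13.4 kcal/mol between the minima at the two ends of the path, in electronic energy at B3LYP-D3(BJ)/def2-SVP in the gas phase.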